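As drawn, the step reads `CC(C)/[CH:5]=[CH:4]/[CH2:9][SiH2:7]C>>CC(C)[C@@H:5]([SiH2:7]C)[CH:4]=[CH2:9]`. In the reactant, C5 bears an isopropyl group and one hydrogen and is joined by a double bond to C4. C4 bears one hydrogen and a single bond to C9, a methylene carbon. C9 carries the silicon atom Si7, and Si7 bears a methyl group and two hydrogens. In the product, Si7 stands on C5 and still bears its methyl group and two hydrogens, while C4 and C9 make up a vinyl group on C5. The isopropyl group stays on C5 in both structures, and C5 is drawn as a stereocentre in the product. Neither structure has a ring.

The drawing demands two changes at silicon: Si7-C5 forms and Si7-C9 breaks. In the carbon chain, C4-C9 rises to a double bond and C4-C5 drops to a single bond. C5 goes from three neighbours to four: the isopropyl carbon, one hydrogen, C4 and Si7. C9 goes from four neighbours to three: two hydrogens and C4. C4 has three neighbours in both structures: C5, C9 and one hydrogen. Si7 has four neighbours in both structures: a methyl carbon, two hydrogens and one carbon of the chain.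

The step drawn here, read from left to right, is a 1,3-silyl shift of an allylsilane.

The level is B3LYP-D3(BJ)/def2-SVP in the gas phase, the energies are given in electronic energy and a barrier is counted from the minimum at the reactant end of the path, unless something else is named. Bond orders are Wiberg bond orders in the IAO basis.

At Si7, the two bonds to watch are Si7-C5 and Si7-C9. In the calculation, 1% of the way along the stretch of the path in which the bonds change, the electronic energy at B3LYP-D3(BJ)/def2-SVP in the gas phase lies 24.2 kcal/mol above the minimum at the reactant end of the path; Si7-C5 measures 2.81 Å (bond order 0.04), Si7-C9 measures 1.93 Å (0.81).

Where does the transition state lie on this stretch? The transition state lies at 52% of the stretch of the path in which the bonds change. Si7-C5 and Si7-C9 are again the bonds to read, this time at that place. 52% of the way along the stretch of the path in which the bonds change, the electronic energy at B3LYP-D3(BJ)/def2-SVP in the gas phase lies 49.8 kcal/mol above the minimum at the reactant end of the path; Si7-C5 measures 2.32 Å (bond order 0.27), Si7-C9 measures 2.34 Å (0.26). The point at 52% of that stretch is not the path's end: its energy stands 46.2 kcal/mol above the minimum at the product end of the path. The step comes with a reaction energy that comes to 3.6 kcal/mol in electronic energy between the minima at the two ends of the path at B3LYP-D3(BJ)/def2-SVP in the gas phase.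

How far have the two bonds at Si7 come in bond order at the transition state? At the transition state the two forming and breaking bonds stand, on average, at 51% of their change in bond order; under 40% counts as early and over 60% as late, so it is central; the per cent of the stretch measures something else, the place on the way. Along the path the bonds change in one stage.

How high is the barrier of this step? The climb comes out as a 49.8 kcal/mol barrier in electronic energy above the minimum at the reactant end of the path at B3LYP-D3(BJ)/def2-SVP in the gas phase. Beside it stands a 47.6 kcal/mol barrier in electronic energy above the minimum at the reactant end of the path at ωB97M-V/def2-TZVP//B3LYP-D3(BJ)/def2-SVP in the gas phase.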